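`O=C1CC[N+:3](=[CH2:9])[N-:2]1.C/[CH:5]=[CH:4]/C`

What does replacing the methyl group on C5 of the alkene by a nitro group do to the barrier of this cycloaddition, and what becomes of the two new bonds at the transition state?

The methyl member is drawn as `O=C1CC[N+:3](=[CH2:9])[N-:2]1.C/[CH:5]=[CH:4]/C>>C[C@@H:5]1[CH2:9][N:3]2CCC(=O)[N:2]2[C@H:4]1C`. The dipole `[CH2:9]=[N+:3]1CCC(=O)[N-:2]1` is common to both reactions; its partner is `C/[CH:5]=[CH:4]/C` in the methyl member and `C/[CH:4]=[CH:5]/[N+](=O)[O-]` in the nitro member. The dipole brings two reacting ends: the methylene carbon C9, double-bonded to the ring nitrogen N3, and the ring nitrogen N2, which bears the formal negative charge. Both nitrogens sit in one ring, and a carbonyl group stands next to N2. The alkene brings C4 and C5. C9-C5 forms and N2-C4 forms, closing a new ring through N3 and N2. C9-N3 drops to a single bond, and so does C5-C4.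

The group that differs stands on C5 itself, an atom that takes on a new bond in this step. C4 carries a methyl group in both members. Several things are therefore open. How high is the barrier in each member? How long is the new bond at the carbon bearing the group, and how far has it come at each transition state? What happens at the other new bond? Where does each step end?

The level is ωB97M-V/def2-TZVP//B3LYP-D3(BJ)/def2-SVP in the gas phase, the energies are given in electronic energy and a barrier is counted from the separated molecules, unless something else is named. With the group on C5 exchanged, going from the methyl member to the nitro member lowers the barrier in electronic energy above the separated molecules at ωB97M-V/def2-TZVP//B3LYP-D3(BJ)/def2-SVP in the gas phase by 9.9 kcal/mol, from 11.1 kcal/mol to 1.2 kcal/mol.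

Now to the two transition states. The one computed for the nitro member has the endo shape. The bond to ask about next is the one at the carbon that carries the group. In the optimised structures, C9-C5 at the transition state of the methyl member, 2.15 Å, is shorter than that bond at the transition state of the nitro member, 2.27 Å. The bond orders are of Wiberg's kind, in the IAO basis, at B3LYP-D3(BJ)/def2-SVP. On that measure, the share of its change in bond order that C9-C5 has made at the transition state of the methyl member, 41%, is larger than that at the transition state of the nitro member, 32%.

Then comes the other new bond, which joins the dipole's nitrogen to the carbon with the methyl group. Here, N2-C4 at the transition state of the methyl member, 2.29 Å, is longer than that bond at the transition state of the nitro member, 2.00 Å. Its bond order tells the matching story in numbers: the share of its change in bond order that N2-C4 has made at the transition state of the methyl member, 28%, is smaller than that at the transition state of the nitro member, 43%. As for the place of these saddle points on the path, the transition state is early in both members.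

The steps end in `C[C@@H]1CN2CCC(=O)N2[C@H]1C` and `C[C@@H]1[C@@H]([N+](=O)[O-])CN2CCC(=O)N12`. For these two products, the reaction energy in electronic energy between the separate, relaxed molecules of the two sides at ωB97M-V/def2-TZVP//B3LYP-D3(BJ)/def2-SVP in the gas phase for the methyl member, -46.3 kcal/mol, is lower than that for the nitro member, -44.8 kcal/mol. As a second look at the two barriers, the barrier in electronic energy above the separated molecules at B3LYP-D3(BJ)/def2-SVP in the gas phase for the methyl member, 6.0 kcal/mol, is higher than that for the nitro member, -3.9 kcal/mol.

Does the C9-C5 distance at the transition state go along with the barrier in this pair?

In this pair the lower barrier in electronic energy above the separated molecules at ωB97M-V/def2-TZVP//B3LYP-D3(BJ)/def2-SVP in the gas phase goes with the longer C9-C5 distance at the transition state.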